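The 4-methoxyphenyl member is `COc1ccc([C:5]2=[CH:3][CH2:7][O:1][C:6](=O)[C@@H:4]2C)cc1>>COc1ccc(/[C:5]([CH:3]=[CH2:7])=[CH:4]/C)cc1.O=[C:6]=[O:1]`, and the fluoro member is `C[C@H:4]1[C:6](=O)[O:1][CH2:7][CH:3]=[C:5]1F>>C/[CH:4]=[C:5](/F)[CH:3]=[CH2:7].O=[C:6]=[O:1]`. One class holds both reactions shown: taken from left to right as drawn, either one is a retro-hetero-Diels-Alder loss of carbon dioxide from a 3,6-dihydro-2-pyranone to a diene.

Both reactions share one set of reacting atoms. On the left-hand side of each stands a single molecule with a six-membered ring of C4, C5, C3, C7, O1 and C6, in that sequence; C4 carries a methyl group, C6 a carbonyl oxygen, and the ring's carbon-carbon double bond joins C5 and C3. On the right-hand side of each stand two molecules: a diene whose chain runs C7, C3, C5, C4, and carbon dioxide, which holds C6, O1 and the carbonyl oxygen. Two bonds break: C4-C6 and C7-O1. C4-C5 rises to a double bond. C3-C7 rises to a double bond. O1-C6 rises to a double bond. C5-C3 drops to a single bond.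

The one group that changes is the group on C5. In the 4-methoxyphenyl member, C5 is bonded to a carbon of the benzene ring, and the methoxy group stands on the ring carbon opposite that bond; in the fluoro member, C5 carries a fluorine atom. On the left-hand side the group sits on a ring atom whose bonds to C3 and C4 change, and C4 is one end of the bond to C6 that breaks. On the right-hand side the group stands on C5 as an inner carbon of the diene, between C3 and C4.

A difference of 1.0 kcal/mol or less is too close to call; above that, the lower reaction energy is the more negative or less positive one; right-hand side less left-hand side, taken between the separate, relaxed molecules of the two sides: that is either member's reaction energy; neither the kind of energy nor the medium changes: each number is an electronic reaction energy in the gas phase; structures are not part of the comparison: reactants and products are those optimised at B3LYP-D3(BJ)/def2-SVP for both levels.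

At B3LYP/def2-SVP, -1.4 kcal/mol is computed as the reaction energy of the 4-methoxyphenyl member, -4.5 kcal/mol as that of the fluoro member; the two differ by 3.1 kcal/mol, with the fluoro member the lower.

At B3LYP-D3(BJ)/def2-SVP the 4-methoxyphenyl member shows a reaction energy of 3.6 kcal/mol, the fluoro member one of 0.2 kcal/mol; the difference comes to 3.4 kcal/mol, and the lower value belongs to the fluoro member.

The fluoro member's reaction energy less the 4-methoxyphenyl member's equals the energy of an exchange on paper, in which the fluoro member's reaction runs forwards and the 4-methoxyphenyl member's backwards.

Between B3LYP/def2-SVP and B3LYP-D3(BJ)/def2-SVP the shifts in reaction energy are +5.0 kcal/mol for the 4-methoxyphenyl member, +4.7 kcal/mol for the fluoro member; the difference between the two changes by 0.3 kcal/mol, from -3.1 kcal/mol to -3.4 kcal/mol.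

The count for this class covers 387 pairs built from 306 reactions: signs aside, the median is 4.5 kcal/mol for a reaction energy's shift and 0.4 kcal/mol for a difference's change, and 0.9 kcal/mol bounds the change in eight pairs out of ten; 276 pairs can be ranked at B3LYP/def2-SVP, and at B3LYP-D3(BJ)/def2-SVP the ranking is unchanged in 258, reversed in none and lost, as too close, in 18; this pair is part of that count.

If the pair is a new one of this class, carry the difference at B3LYP/def2-SVP over unchanged; eight times out of ten the difference at B3LYP-D3(BJ)/def2-SVP lies within 0.9 kcal/mol of that; in 258 of the 276 ranked pairs the lower member stays the same; single reaction energies are shifted at least twice as much, 4.5 kcal/mol against 0.4 kcal/mol in the median; the 0.9 kcal/mol reflects how the differences scatter, not how accurate either level is.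

This pair: a change of 0.3 kcal/mol in the difference, within the 0.9 kcal/mol that covers eight pairs in ten; the fluoro member stays the lower member, at B3LYP/def2-SVP and at B3LYP-D3(BJ)/def2-SVP.

How often such an estimate holds was counted on some computed cases of the class; for further cases it may hold less often.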